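Two methyl groups on a five-membered ring sit beside the moving bond in both of your molecules, across from a six-membered ring that carries a fused partner, and that is where to start on your question: which of the two has the higher barrier?

Here is case A: `[CH3:8][c:1]1nn(-c2ccccc2)[c:4](C)[c:6]1-[c:7]1[cH:2]cnc2cccc[c:5]12`. Here is case B: `c12nc[cH:10][c:9](-[c:11]3[c:13](on[c:16]3[CH3:14])C)[c:15]1[nH]cc2C(=O)C(N1CCN(C(c2ccccc2)=O)C[C@H]1C)=O`.

Each shows a biaryl-type turn through the plane. Read the two drawings side by side before any energy enters. What they share is the pattern of neighbours: a five-membered ring meets a six-membered ring, and that six-membered ring holds one nitrogen, two atoms along from the neighbour that carries a hydrogen. The differences start one bond further out. In case A the five-membered ring holds two adjacent nitrogens, and the one beside C4 carries a phenyl ring; in case B the same ring holds a nitrogen bonded to an oxygen, and that oxygen sits beside C13 with no group on it. The fused partners differ as well: at C5 the extra ring is a six-membered benzene ring, whose carbon next to C5 bears a hydrogen, while at C15 the extra ring is five-membered, with a nitrogen that bears a hydrogen and is attached directly to C15. Keep those two neighbours in view as the rings swing past each other. OrbMol v2 (a neural network potential) gave both energies and geometries.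

Take the first drawing. Around C6-C7 of case A, C4 bears a methyl group, C1 bears a methyl group, C2 bears a hydrogen and C5 belongs to a fused ring. At the transition state C1 of case A faces C2 and C4 faces C5. The angle between the two ring planes of case A moves from about 55° through 13° at the saddle point to about 65°. Where C1 of case A passes C2, H8···H2 closes to 1.96 Å in the transition state.

Now read the second drawing the same way. Of the four atoms beside the axis of case B, C15 belongs to a fused ring, C10 bears a hydrogen, C16 bears a methyl group and C13 bears a methyl group. In the flat form of case B C16 lines up with C10, and C13 with C15. At the saddle point the twist of one ring against the other of case B comes to 2°; it is about 50° at the start and about 55° at the end. Where C16 of case B passes C10, H14···H10 closes to 2.05 Å at the saddle point. The potential imitates ωB97M-V in def2-TZVPD. With both paths laid out, we can put energies on them. Counting starts at the first minimum, with gas-phase electronic energy. On that scale the first turn passes over a saddle point 18.8 kcal/mol above the start for case A, and the second makes a climb of 9.6 kcal/mol to the saddle point for case B. Each barrier comes from one starting conformer only. End minus start of case A is 0.3 kcal/mol, too little to call one the lower. The end of case B lies 1.1 kcal/mol above the start. Each molecule has one computed saddle point here, and more may exist. Look again at what lies away from the axis: case A has its phenyl ring on nitrogen, while case B carries, on the five-membered ring with the hydrogen-bearing nitrogen, a chain of two adjacent carbonyl groups ending in a piperazine ring with a methyl group and a benzoyl group. These molecules differ in more than the groups next to the axis. Back to your one-line question, then. Case A has the higher barrier, 9.2 kcal/mol above that of case B.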